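`COC(=O)C[C@@H:4](C)[c:7]1[n:1][o:6][c:9](=O)[o:5]1>>COC(=O)C[C@@H:4](C)[N:1]=[C:7]=[O:5].O=[C:9]=[O:6]`

`CC[C@@H:4](C)[c:7]1[n:1][o:6][c:9](=O)[o:5]1>>CC[C@@H:4](C)[N:1]=[C:7]=[O:5].O=[C:9]=[O:6]`

The two reactions drawn here belong to one class: read from left to right, each is a loss of carbon dioxide from a dioxazolone to an isocyanate (the Lossen type).

In the (methoxycarbonyl)methyl member and the ethyl member alike, the reactant holds a five-membered dioxazolone ring. C7 is bonded to N1 and to O5, O6 joins N1 to C9, and C9 closes the ring to O5 and carries a carbonyl oxygen outside it. Outside the ring, C7 bears C4, a carbon with one hydrogen, one methyl group and one further group. The bond changes are the same in both reactions: C4-N1 forms, while C4-C7, N1-O6 and C9-O5 break. C7-O5 rises to a double bond, and O6-C9 rises to a double bond. The one group that differs is the group on C4: in the (methoxycarbonyl)methyl member it is a methylene carbon bearing a methyl ester, and in the ethyl member it is an ethyl chain. It sits directly on a reacting atom, the carbon whose bonding partner changes from C7 to N1. Each reaction gives two products. One is an isocyanate, in which C4 carries N1, N1 is doubly bonded to C7, and C7 is doubly bonded to O5. The other is carbon dioxide, built from C9, O6 and the carbonyl oxygen.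

Every barrier below is an electronic energy in the gas phase; the geometries come from B3LYP-D3(BJ)/def2-SVP for both levels; a gap is called only where it is larger than 1.0 kcal/mol; a barrier means, for both members, the height above the reactant at its lowest located minimum. At B3LYP-D3(BJ)/def2-SVP the barrier is 38.2 kcal/mol for the (methoxycarbonyl)methyl member and 36.8 kcal/mol for the ethyl member: the two lie 1.4 kcal/mol apart, and the ethyl member has the lower barrier. The barriers at ωB97M-V/def2-TZVP are 43.3 kcal/mol for the (methoxycarbonyl)methyl member and 40.9 kcal/mol for the ethyl member; the ethyl member's is the lower by 2.4 kcal/mol. The barriers move by +5.1 kcal/mol for the (methoxycarbonyl)methyl member and by +4.1 kcal/mol for the ethyl member between B3LYP-D3(BJ)/def2-SVP and ωB97M-V/def2-TZVP; the gap, the ethyl member's barrier less the (methoxycarbonyl)methyl member's, goes from -1.4 kcal/mol to -2.4 kcal/mol: a move of 1.0 kcal/mol. Taking the counted pairs of the class together, 269 pairs of 190 reactions, by size, the median move is 3.3 kcal/mol for a barrier and 0.3 kcal/mol for a gap, and eight gaps of ten move by 0.7 kcal/mol or less; the order that is called at B3LYP-D3(BJ)/def2-SVP, in 63 pairs, stands at ωB97M-V/def2-TZVP in 34, is turned round in 1 and is too close to call in 28; this pair is among those counted. If a further pair of this class is in question, what the gap is at B3LYP-D3(BJ)/def2-SVP serves as the estimate at ωB97M-V/def2-TZVP, and 0.7 kcal/mol is what eight of ten keep within; a barrier by itself moves by 3.3 kcal/mol in the median, at least twice as far as a gap (0.3 kcal/mol); these numbers are on the change of level alone, not on how true either level is. This pair's own move of the gap, 1.0 kcal/mol, lies beyond the 0.7 kcal/mol of eight in ten; and the order stands: the lower barrier is the ethyl member's at B3LYP-D3(BJ)/def2-SVP and at ωB97M-V/def2-TZVP.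

How often such an estimate holds was counted on some computed cases of the class; for further cases it may hold less often.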